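How close can someone come, from the structures alone, to the barrier and the bond lengths of a single reaction step?

Begin with what the forecaster could see: the structures, the bonds that change, the level, the medium and what was asked. The forecaster saw no number of the calculation. Here is the step as drawn: `c1cc[n:6]c(C2CCC2)c1.[CH2:7]1[O:1][O:2]1>>c1cc[n+:6]([O-:1])c(C2CCC2)c1.[CH2:7]=[O:2]`. As drawn, from left to right, this step is an oxidation of a pyridine at nitrogen to its N-oxide by a dioxirane. Partner A is `c1ccc(C2CCC2)[n:6]c1`, which bears N6, and partner B is `[CH2:7]1[O:1][O:2]1`, which bears O1, O2 and C7. Partner A is a six-membered ring holding N6, with a cyclobutyl group on the carbon next to N6. Partner B is a three-membered ring of C7, O1 and O2. Reading across the arrow, N6-O1 forms, while O1-O2 and O1-C7 break. O2-C7 rises to a double bond. The drawn products are `[O-][n+]1ccccc1C1CCC1` and `C=O`.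

Now follow the forecaster's reasoning. The forecaster pictured the lone pair on N6 attacking O1 along the axis of the weak oxygen-oxygen bond. The forecaster thought that this weak bond would keep the barrier down. It reasoned that the bimolecular encounter would add an entropic cost to the free-energy barrier. The forecaster argued that the cyclobutyl group beside N6 would get in the way of the approach and nudge the barrier up. For the geometry, the forecaster expected N6-O1 to be still long at the transition state. It expected O1-C7 to have only begun to lengthen, since its rupture would be driven by a later electron reorganization. The forecaster concluded that the transition state should be early, since a strong nitrogen-oxygen bond and a carbonyl would form at the expense of a weak peroxide.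

Now turn to the calculation. The bond orders are of Wiberg's kind, in the IAO basis and the charges are IAO charges, at B3LYP-D3(BJ)/def2-SVP. The optimised saddle point carries a single imaginary frequency of 419i cm-1, and the path runs in one stage. N6-O1 makes up 50% of the stretching of the three forming and breaking bonds in the imaginary mode, and O1-O2 makes up 39% of the stretching of the three forming and breaking bonds in the imaginary mode.

Start with the forming bond. The product has N6-O1 measuring 1.28 Å at the product end of the path. The transition state shows N6-O1 measuring 1.79 Å at the transition state. The forecast of 2.05 Å for N6-O1 is 0.26 Å longer than the calculated value.

Next look at the carbon-oxygen bond of the three-membered ring. Partner B has O1-C7 measuring 1.38 Å at the reactant end of the path, and the transition state has O1-C7 measuring 1.45 Å at the transition state. The forecast of 1.52 Å for O1-C7 is 0.07 Å longer than the calculated value and counts as a hit.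

For the oxygen-oxygen bond, the calculation has O1-O2 measuring 1.49 Å at the reactant end of the path and O1-O2 measuring 1.94 Å at the transition state.

How far have the three bonds come? N6-O1 stands at 40% of its change in bond order, and O1-O2 stands at 55% of its change in bond order. For the carbon-oxygen bond, O1-C7 stands at 13% of its change in bond order. On average the three forming and breaking bonds stand at 36% of their change in bond order. The blind forecast that the transition state would be early holds: the transition state is early.

Look then at the two bonds at O1 that break. The bond order of O1-C7 at the transition state, 0.84, is larger than that of O1-O2, 0.45, and along the path O1-C7 lags behind O1-O2.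

Charge moves between the partners as well: partner A has given up 0.48 e of charge at the transition state, and partner B has taken up 0.48 e of charge at the transition state. At the atoms themselves, the calculation has N6 with a charge of -0.30 e at the reactant end of the path and N6 with a charge of -0.02 e at the transition state. Beside these stand O2 with a charge of -0.23 e at the reactant end of the path and O2 with a charge of -0.48 e at the transition state.

That leaves the energies. Unless something else is named, barriers are counted from the separated molecules and given in free energy (harmonic, 1 atm), in the gas phase, at ωB97M-V/def2-TZVP//B3LYP-D3(BJ)/def2-SVP. The electronic distortion energy of partner A at B3LYP-D3(BJ)/def2-SVP in the gas phase, 3.6 kcal/mol, is smaller than that of partner B, 32.2 kcal/mol. Set against that distortion stands an electronic interaction energy of -27.1 kcal/mol between the two distorted partners at the transition state at B3LYP-D3(BJ)/def2-SVP in the gas phase. The step as a whole comes with a reaction energy that comes to -28.5 kcal/mol in free energy (harmonic, 1 atm) between the separate, relaxed molecules of the two sides at ωB97M-V/def2-TZVP//B3LYP-D3(BJ)/def2-SVP in the gas phase. For the climb, the calculation has a barrier that comes to 8.6 kcal/mol in electronic energy above the separated molecules at B3LYP-D3(BJ)/def2-SVP in the gas phase. Last comes a barrier that comes to 30.2 kcal/mol in free energy (harmonic, 1 atm) above the separated molecules at ωB97M-V/def2-TZVP//B3LYP-D3(BJ)/def2-SVP in the gas phase. The blind forecast of 21.0 kcal/mol for the barrier in free energy (harmonic, 1 atm) above the separated molecules at ωB97M-V/def2-TZVP//B3LYP-D3(BJ)/def2-SVP in the gas phase lies 9.2 kcal/mol under the calculated value.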